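Two molecules, two ways to join them, and nothing yet known about either. The starting structures are the same on both paths. One is the five-membered ring `O=C1CC[N+:6](=[CH2:4])[N-:8]1`, where the methylene carbon C4 is double-bonded to N6, N6 carries a formal positive charge and N8 a formal negative one. The other is the alkyne `C1CC1[C:5]#[CH:2]`, with the cyclopropyl group on C5 and a hydrogen on C2.

What has to be known at the outset is which alkyne carbon goes where. C4 and N8 are the two atoms that take up the alkyne. On one path the substituted carbon C5 bonds to C4, and C2 bonds to N8: `O=C1CC[N+:6](=[CH2:4])[N-:8]1.C1CC1[C:5]#[CH:2]>>O=C1CC[N:6]2[CH2:4][C:5](C3CC3)=[CH:2][N:8]12`. This is the substituted carbon at carbon path. On the other the pairing is crossed, with C2 bonding to C4 and C5 bonding to N8: `O=C1CC[N+:6](=[CH2:4])[N-:8]1.C1CC1[C:5]#[CH:2]>>O=C1CC[N:6]2[CH2:4][CH:2]=[C:5](C3CC3)[N:8]12`. This is the substituted carbon at nitrogen path.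

Two bonds form on each path. C4-N6, drawn double in the starting structure, drops to a single bond in both products. The triple bond between C5 and C2 is drawn as a double bond in each product. Each product holds a second five-membered ring beside the original one. The cyclopropyl group stands on the carbon joined to C4 in one product and on the carbon joined to N8 in the other.

The drawings show the bonds and nothing of the energies. Three matters stay open. How far have the new bonds come at each transition state? How high is each barrier from the common starting point? What differs between the two transition states?

Any talk of progress along a bond needs a convention: the charges are IAO charges and the bond orders are of Wiberg's kind, in the IAO basis, at B3LYP-D3(BJ)/def2-SVP.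

Take the substituted carbon at carbon path. How far has each new bond travelled at its transition state? C4-C5 has covered 32% of the way to its product bond order at the transition state of the substituted carbon at carbon path, and N8-C2 has covered 25% of the way to its product bond order.

The crossed pairing gets the same question. C4-C2 has covered 36% of the way to its product bond order at the transition state of the substituted carbon at nitrogen path, and N8-C5 has covered 19% of the way to its product bond order.

These figures describe geometry and bonding, and a sceptic still wants heights. For those the footing has to be plain: unless something else is named, an energy here is an electronic energy at ωB97M-V/def2-TZVP on geometries from B3LYP-D3(BJ)/def2-SVP in the gas phase and a barrier is counted from the separated molecules. What barrier does each path have, then? Going from the substituted carbon at nitrogen path to the substituted carbon at carbon path raises the barrier in electronic energy above the separated molecules at ωB97M-V/def2-TZVP//B3LYP-D3(BJ)/def2-SVP in the gas phase by 3.0 kcal/mol, from 8.3 kcal/mol to 11.3 kcal/mol.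

Which path does that gap put in front? The substituted carbon at nitrogen path is favoured over the substituted carbon at carbon path, of the paths computed.

Could the products hold the difference? Seen from the two ends of the reaction, the reaction energy in electronic energy between the separate, relaxed molecules of the two sides at ωB97M-V/def2-TZVP//B3LYP-D3(BJ)/def2-SVP in the gas phase on the substituted carbon at nitrogen path, -58.9 kcal/mol, and that on the substituted carbon at carbon path, -58.2 kcal/mol, are about the same.

That leaves the transition states, one question at a time. Where do they stand along their paths? The transition state is early in both paths. How do the two new bonds of the crossed pairing stand to each other? At the transition state of the substituted carbon at nitrogen path, N8-C5 is less advanced than C4-C2.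

Next come the atoms that take up the new bonds. Does the methylene carbon differ between the paths? The charge on C4 at the transition state of the substituted carbon at nitrogen path, -0.16 e, and that at the transition state of the substituted carbon at carbon path, -0.17 e, are about the same. The nitrogen end comes next, with a charge of -0.31 e on N8 at the transition state of the substituted carbon at nitrogen path set beside a charge of -0.29 e on N8 at the transition state of the substituted carbon at carbon path.

And the alkyne carbons, where the two paths part? The crossed pairing shows a charge of -0.28 e on C2 at the transition state of the substituted carbon at nitrogen path and a charge of 0.02 e on C5. The other pairing shows a charge of -0.19 e on C2 at the transition state of the substituted carbon at carbon path and a charge of -0.08 e on C5.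

One check remains: what do the barriers come to with the method that supplied the geometries? The barrier in electronic energy above the separated molecules at B3LYP-D3(BJ)/def2-SVP in the gas phase on the substituted carbon at nitrogen path, 3.4 kcal/mol, is lower than that on the substituted carbon at carbon path, 7.4 kcal/mol.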